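`C[N+:7]([B-:3](F)(F)[CH2:2][CH:4]=[CH2:9])=[C:6](C)C>>C[N:7]([B:3](F)F)[C:6](C)(C)[CH2:9][CH:4]=[CH2:2]`

`C[C:6](C)=[N+:7](C(F)F)[B-:3](F)(F)[CH2:2][CH:4]=[CH2:9]>>C[C:6](C)([CH2:9][CH:4]=[CH2:2])[N:7](C(F)F)[B:3](F)F`

Each of the two reactions drawn here, read from left to right, is a transfer of the allyl group from boron to the imine carbon within the adduct of an allylborane with an imine, over a ring of six, giving an aminoborane.

The methyl member and the difluoromethyl member differ at one place: N7 carries a methyl group in the former and a difluoromethyl group in the latter, and the rest of the two drawings is alike. Each reactant holds an allyl chain of C2, C4 and C9, whose methylene end C2 is bonded to B3. B3 also bears two fluorine atoms and is joined to N7, with a formal negative charge on boron and a formal positive charge on nitrogen. N7 is double-bonded to C6, which bears two methyl groups. The ring of the reaction runs through C2, C4, C9, C6, N7 and B3. In both members C9-C6 forms and C2-B3 breaks; C9-C4 drops to a single bond, C4-C2 rises to a double bond, and N7-C6 drops to a single bond. The changed group stands outside that ring on N7, an atom next to both C6 and B3, the atoms at which those two bonds form and break. Each product is a neutral aminoborane: N7 is bonded to its group, to B3, which bears the two fluorine atoms, and to C6, which bears the two methyl groups and an allyl chain ending in the C4-C2 double bond.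

Both levels use one set of geometries, optimised at B3LYP-D3(BJ)/def2-SVP; every barrier below is an electronic energy in the gas phase; gaps of 1.0 kcal/mol or less are left uncalled; the zero of both barriers is the reactant at its lowest located minimum.

At M06-2X/def2-TZVP, the methyl member has a barrier of 13.6 kcal/mol and the difluoromethyl member one of 8.3 kcal/mol; the difluoromethyl member's is the lower by 5.3 kcal/mol.

For the methyl member the barrier at ωB97M-V/def2-TZVP is 14.8 kcal/mol, for the difluoromethyl member it is 9.2 kcal/mol; the gap is 5.6 kcal/mol, and the lower barrier is the difluoromethyl member's.

From M06-2X/def2-TZVP to ωB97M-V/def2-TZVP the methyl member's barrier moves by +1.2 kcal/mol and the difluoromethyl member's by +0.9 kcal/mol; the gap between the two, counted as the difluoromethyl member's barrier less the methyl member's, changes from -5.3 kcal/mol to -5.6 kcal/mol, by 0.3 kcal/mol.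

Over 101 counted pairs, made of 97 reactions of this class, a gap moves by 0.2 kcal/mol in the median where a barrier moves by 0.9 kcal/mol (sizes alone), and by 0.4 kcal/mol or less in eight pairs of ten; 78 of the pairs have a gap that is called at M06-2X/def2-TZVP: at ωB97M-V/def2-TZVP the order is kept in 76 of these, turned round in none and too close to call in 2; this pair is one of those counted.

If a further pair of this class is in question, what the gap is at M06-2X/def2-TZVP serves as the estimate at ωB97M-V/def2-TZVP, and eight of ten stay within 0.4 kcal/mol of that; a barrier by itself moves by 0.9 kcal/mol in the median, at least twice as far as a gap (0.2 kcal/mol); these numbers leave aside how near either level comes to the truth.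

The gap of this pair moves by 0.3 kcal/mol, which lies within the 0.4 kcal/mol that covers eight cases of ten; the pair's order holds: the difluoromethyl member has the lower barrier at M06-2X/def2-TZVP and at ωB97M-V/def2-TZVP.

How often such an estimate holds was counted on some computed cases of the class; for further cases it may hold less often.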